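`c1(F)cc(-c2[c:4]c(c(cc2)C(=O)N[C@H](C(O)=O)[C@H](OC(C)(C)C)C)N(C(Nc2c(cc(C)cc2C)C)=O)C[CH:5]=[CH2:7])ccc1F`

Begin with C7-C4 and C7-C5 in the step as drawn: `c1(F)cc(-c2[c:4]c(c(cc2)C(=O)N[C@H](C(O)=O)[C@H](OC(C)(C)C)C)N(C(Nc2c(cc(C)cc2C)C)=O)C[CH:5]=[CH2:7])ccc1F>>c1(cc(cc(c1NC(N1C[CH:5][CH2:7][c:4]2c1c(ccc2-c1cc(c(F)cc1)F)C(N[C@@H]([C@H](OC(C)(C)C)C)C(O)=O)=O)=O)C)C)C`. C7-C4 is a new bond, and the drawing shows no bond that breaks. C7-C5, the double bond of the allyl group, falls to a single bond.

The change drawn is an attack of an aryl radical on an allyl group that makes a six-membered ring.

What sits on the reacting atoms? In the reactant, C4 is the radical carbon of the benzene ring bound to the allyl-bearing nitrogen. Its two ring neighbours are the carbon that carries this nitrogen and the carbon that carries the difluorophenyl group. C7 is the terminal methylene carbon of the allyl group, with two hydrogens on it. C5 carries one hydrogen and the methylene group bound to nitrogen. In the product, C5 is the radical carbon, and it stands inside the new ring.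

How far apart are C7 and C4 in the transition structure, and how much has the double bond stretched there? The forming bond shows C7-C4 measuring 2.31 Å at the saddle, beside a C7-C5 distance of 1.35 Å at the transition state. For comparison, the double bond measures C7-C5 at 1.32 Å at the start of the path. The new ring carries C7-C4 at 1.51 Å at the product end, beside C7-C5 at 1.49 Å at the path's end.

How high does the barrier lie? For the energies, gas-phase free energy (298 K and 1 atm, low modes treated after Grimme) is meant, counted from the minimum at the start of the path. The energies and structures rest on OrbMol v2, which is a neural network potential. The computation shows a 4.6 kcal/mol barrier for this ring closure. A single starting conformer underlies the barrier.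

And where does the step end? The closure of the ring comes with a -36.1 kcal/mol reaction energy between the two end minima. The potential mimics ωB97M-V in def2-TZVPD.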